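How high is the barrier of this step, and how far does the number differ from one level of theory to the next?

Good question, and we can begin with the drawing, leaving the numbers aside for a moment: `Cc1ccc([SiH2:8][N:9](C)[C:5](C)=[O:4])cc1>>Cc1ccc([SiH2:8][O:4]/[C:5](C)=[N:9]/C)cc1`. On the left, Si8 carries two hydrogens and a benzene ring with a methyl group of its own, and it is bonded to N9. N9 carries a methyl group and is bonded to C5. C5 carries a methyl group too and is double-bonded to O4, so the oxygen stands three bonds away from the silicon. On the right, Si8 is bonded to O4. One bond forms, Si8-O4, and one breaks, Si8-N9. In the same step, C5-O4 drops to a single bond and N9-C5 rises to a double bond.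

As drawn, from left to right, this step is a 1,3-shift of a silyl group from nitrogen to oxygen.

Now your question splits in two. How high is the saddle point between these structures, and how much energy lies between the two ends? And what becomes of each number when the level is changed? Keep one thing in mind throughout: the saddle point and the minima on both sides were optimised at B3LYP-D3(BJ)/def2-SVP, and every further level you meet here is a single point on those geometries.

The level is B3LYP-D3(BJ)/def2-SVP in the gas phase, the energies are given in electronic energy and a barrier is counted from the reactant at its lowest located minimum, unless something else is named. On that footing, the calculation gives a 14.5 kcal/mol barrier in electronic energy above the reactant at its lowest located minimum at B3LYP-D3(BJ)/def2-SVP in the gas phase. Between the two ends of the step lies a 5.6 kcal/mol reaction energy in electronic energy between the reactant and the product, each at its lowest located minimum at B3LYP-D3(BJ)/def2-SVP in the gas phase.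

What comes out when the basis set alone is changed? On those geometries we get a 13.5 kcal/mol barrier in electronic energy above the reactant at its lowest located minimum at B3LYP-D3(BJ)/6-31G(d)//B3LYP-D3(BJ)/def2-SVP in the gas phase. For the two ends it yields a 4.4 kcal/mol reaction energy in electronic energy between the reactant and the product, each at its lowest located minimum at B3LYP-D3(BJ)/6-31G(d)//B3LYP-D3(BJ)/def2-SVP in the gas phase. With B3LYP-D3(BJ)/def2-SVP as the reference, B3LYP-D3(BJ)/6-31G(d)//B3LYP-D3(BJ)/def2-SVP moves the barrier, counted from the reactant at its lowest located minimum, by no more than 1.0 kcal/mol, in electronic energy in the gas phase: the two values count as about the same.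

And with a new functional on that basis set? The computed value is a 13.4 kcal/mol barrier in electronic energy above the reactant at its lowest located minimum at M06-2X/6-31G(d)//B3LYP-D3(BJ)/def2-SVP in the gas phase. The two ends are then separated by a 3.8 kcal/mol reaction energy in electronic energy between the reactant and the product, each at its lowest located minimum at M06-2X/6-31G(d)//B3LYP-D3(BJ)/def2-SVP in the gas phase. With B3LYP-D3(BJ)/def2-SVP as the reference, M06-2X/6-31G(d)//B3LYP-D3(BJ)/def2-SVP gives a barrier, counted from the reactant at its lowest located minimum, that is 1.1 kcal/mol lower, in electronic energy in the gas phase.

Let us keep that functional and give it a new basis set. Here, on the same geometries, we get a 13.4 kcal/mol barrier in electronic energy above the reactant at its lowest located minimum at M06-2X/def2-TZVP//B3LYP-D3(BJ)/def2-SVP in the gas phase. The ends of the step come out with a 3.0 kcal/mol reaction energy in electronic energy between the reactant and the product, each at its lowest located minimum at M06-2X/def2-TZVP//B3LYP-D3(BJ)/def2-SVP in the gas phase. With B3LYP-D3(BJ)/def2-SVP as the reference, M06-2X/def2-TZVP//B3LYP-D3(BJ)/def2-SVP gives a barrier, counted from the reactant at its lowest located minimum, that is 1.1 kcal/mol lower, in electronic energy in the gas phase.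

What about a third functional, on the basis set of the optimisation? In the calculation this is a 12.8 kcal/mol barrier in electronic energy above the reactant at its lowest located minimum at PBE0-D3(BJ)/def2-SVP//B3LYP-D3(BJ)/def2-SVP in the gas phase. The two ends stand apart by a 6.6 kcal/mol reaction energy in electronic energy between the reactant and the product, each at its lowest located minimum at PBE0-D3(BJ)/def2-SVP//B3LYP-D3(BJ)/def2-SVP in the gas phase. With B3LYP-D3(BJ)/def2-SVP as the reference, PBE0-D3(BJ)/def2-SVP//B3LYP-D3(BJ)/def2-SVP gives a barrier, counted from the reactant at its lowest located minimum, that is 1.7 kcal/mol lower, in electronic energy in the gas phase.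

One level remains, a fourth functional on the basis set we used a moment ago. On the same geometries it comes to a 12.1 kcal/mol barrier in electronic energy above the reactant at its lowest located minimum at ωB97M-V/def2-TZVP//B3LYP-D3(BJ)/def2-SVP in the gas phase. For the ends of the step it comes to a 3.9 kcal/mol reaction energy in electronic energy between the reactant and the product, each at its lowest located minimum at ωB97M-V/def2-TZVP//B3LYP-D3(BJ)/def2-SVP in the gas phase. With B3LYP-D3(BJ)/def2-SVP as the reference, ωB97M-V/def2-TZVP//B3LYP-D3(BJ)/def2-SVP gives a barrier, counted from the reactant at its lowest located minimum, that is 2.4 kcal/mol lower, in electronic energy in the gas phase.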